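In `C[SiH:5](C)[O:7]/[CH:2]=[CH:6]\[CH:8]=[N:9]\c1ccoc1>>C[SiH:5](C)[N:9](c1ccoc1)/[CH:8]=[CH:6]\[CH:2]=[O:7]` the bonds to sort out are these: N9-Si5 has to be made and O7-Si5 has to be broken. On the left I see a silyl enol ether with an imine at the far end of it. Si5 carries two methyl groups and one hydrogen and is bonded to O7, O7 is joined to C2, C2 is double-bonded to C6, C6 is joined to C8, and C8 is double-bonded to N9, which carries the furan ring. On the right the same skeleton is there, now with an aldehyde at one end and a silylated enamine at the other: C2 is the aldehyde carbon, and N9 holds Si5, C8 and the furan ring. Nothing is lost and nothing is added, so this is one silyl group passing along one chain, from O7 at one end to N9 at the other. The drawing shows C6-C2 as a cis double bond on the left, with O7 and C8 on the same side. The right side has a cis double bond too, now C8-C6, with N9 and C2 on the same side. The double bonds have to swap places along the chain as well. N9 starts with a double bond to C8 and ends with three single bonds, and O7 starts with two single bonds and ends with one double bond. Both structures are neutral as drawn. The furan ring, the two methyl groups and the hydrogen on Si5 are spectators, drawn alike on both sides. How high is the pass for that silyl shift? Each number in a solvent rests on single points at the gas-phase geometries, in electronic energy at B3LYP-D3(BJ)/def2-SVP, and is set against the gas phase; the barrier is counted from the minimum at the reactant end of the path; up to 0.5 kcal/mol counts as about the same. The calculation gives this step a barrier of 6.8 kcal/mol in the gas phase. With the conductor-like model, acetonitrile lowers the barrier by 1.2 kcal/mol; toluene lowers it by 0.6 kcal/mol. Throughout, the step is Si5 passing from O7 to N9 along the chain. With SMD, acetonitrile lowers the barrier by 1.2 kcal/mol; toluene lowers it by 0.4 kcal/mol: the second counts as about the same as in the gas phase. The conductor-like model and SMD lie within 0.5 kcal/mol of each other in the barrier, for each solvent. By charge is meant the IAO charge. The labelled atoms are Si5 of the silyl group, and O7, C2, C6, C8 and N9 of the chain, and at them N9-Si5 forms, O7-Si5 breaks, C8-C6 rises to a double bond, C2-O7 rises to a double bond, N9-C8 drops to a single bond and C6-C2 drops to a single bond. At the transition state the labelled atoms bear about as much charge, signs aside, as at the reactant end of the path. Of every 100 steps computed alike whose labelled atoms bear about as much charge, signs aside, at the transition state, acetonitrile in the conductor-like model lowers the barrier in 48, leaves it about the same in 35 and raises it in 17: this step is one of the 48 with the lower barrier; in SMD acetonitrile lowers this step's barrier.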